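Bonds to make in `C[C:4]#[N+:5][CH2-:7].C[C:3]#[C:2]c1c(F)c(F)c(F)c(F)c1F>>C[C:4]1=[N:5][CH2:7][C:3](C)=[C:2]1c1c(F)c(F)c(F)c(F)c1F`: C4-C2 and C7-C3, and no bond breaks. The step drawn here, read from left to right, is a 1,3-dipolar cycloaddition of a nitrile ylide to an alkyne.

The ylide, `[CH2-:7][N+:5]#[C:4]C`, is a chain of three heavy atoms, C4, N5 and C7, with a methyl group on C4. C4 is triple-bonded to N5, which carries the formal positive charge. C7 is a methylene end, singly bonded to N5, and carries the formal negative charge. The alkyne, `C[C:3]#[C:2]c1c(F)c(F)c(F)c(F)c1F`, has C3 and C2 as its two triple-bonded carbons. C3 carries a methyl group; C2 carries a pentafluorophenyl group, a benzene ring with fluorine on each of its five free ring carbons.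

The drawing pairs the atoms in one specific way: the methyl-bearing ylide end C4 bonds to the aryl-bearing alkyne carbon C2, and the methylene end C7 bonds to the methyl-bearing alkyne carbon C3.

New in the product, `C[C:4]1=[N:5][CH2:7][C:3](C)=[C:2]1c1c(F)c(F)c(F)c(F)c1F`, is a five-membered ring of C4, N5, C7, C3 and C2, neutral and with no formal charges. C2-C3, a triple bond in the alkyne, is a double bond in the ring. The carbon-nitrogen triple bond of the ylide is a ring double bond, and C7 is a ring methylene between N5 and C3.

Both barriers are electronic energies in the gas phase, counted from the complex of the two partners, on geometries from B3LYP-D3(BJ)/def2-SVP.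

The barrier of this step: 12.3 kcal/mol at B3LYP-D3(BJ)/def2-SVP; 11.3 kcal/mol at B3LYP-D3(BJ)/def2-TZVP; the move, -1.0 kcal/mol.

In its class the 61 steps computed alike have a median move of +0.4 kcal/mol; eight of ten are found in the span from -0.1 kcal/mol to +0.6 kcal/mol: this step lies under the lower end of that span.

A small median move, +0.4 kcal/mol: the allowance is what to mind; the B3LYP-D3(BJ)/def2-TZVP barrier of a next step computed alike is estimated from its B3LYP-D3(BJ)/def2-SVP barrier by adding the class's median, and 0.5 kcal/mol is the allowance: for eight of ten or more of the counted steps the allowance was enough.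

This step's own barriers, 12.3 kcal/mol at B3LYP-D3(BJ)/def2-SVP and 11.3 kcal/mol at B3LYP-D3(BJ)/def2-TZVP, differ by 1.0 kcal/mol; after the median is added the sum, 12.7 kcal/mol, stands 1.4 kcal/mol away, outside the allowance; for this one step adding the median widens the miss.

This step belongs to the 61 steps counted.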